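`Cl[C:6]#[N+:7][O-:8].CC(C)/[CH:5]=[CH:4]/[N+](=O)[O-]`

Two bonds to make and none to break: C6-C5 forms and O8-C4 forms. In the same step C5-C4 drops to a single bond, and C6-N7 drops from the triple bond drawn in the reactant to a double bond. O8-N7 is drawn single on both sides of the arrow, so the drawing alone gives me nothing to say about it.

The whole reaction, with labels: `Cl[C:6]#[N+:7][O-:8].CC(C)/[CH:5]=[CH:4]/[N+](=O)[O-]>>CC(C)[C@@H:5]1[C:6](Cl)=[N:7][O:8][C@H:4]1[N+](=O)[O-]`.

One reactant is the nitrile oxide `Cl[C:6]#[N+:7][O-:8]`. Its atoms run in an open chain: chlorine, C6, N7, O8. Chlorine is the only substituent on C6, N7 carries the formal plus charge, and O8 carries the formal minus charge.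

The other reactant is the nitroalkene `CC(C)/[CH:5]=[CH:4]/[N+](=O)[O-]`, drawn as the trans isomer. C4 and C5 are its two alkene carbons, and each has one hydrogen. C4 bears the nitro group, and C5 bears the isopropyl group. Those two groups sit directly on the carbons that receive the new bonds, and the chlorine sits directly on C6.

At the transition state the reacting atoms form a ring of five atoms: C4, C5, C6, N7 and O8.

The product is `CC(C)[C@@H:5]1[C:6](Cl)=[N:7][O:8][C@H:4]1[N+](=O)[O-]`, a neutral isoxazoline. Going round its five-membered ring: O8 is bonded to N7, N7 is double-bonded to C6, C6 is bonded to C5, C5 to C4, and C4 back to O8. Chlorine stays on C6, now a ring carbon of the carbon-nitrogen double bond. The isopropyl group stays on C5, next to that carbon. The nitro group stays on C4, next to the ring oxygen. C4 and C5 are both drawn as stereocentres, each keeping its one hydrogen. The formal charges on N7 and O8 are gone, and the nitro group keeps its own.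

This reaction's class has a card, which rests on 40 reactions of our own computing; each is, as drawn, a 1,3-dipolar cycloaddition of a nitrile oxide to an alkene, and has a path that joins its two ends; all of them pair a nitrile oxide with an (E)-1,2-disubstituted alkene, come from parent structures in which the group on the nitrile oxide's carbon and the (E) group on the beta carbon of the nitroalkene are varied, and have 10 to 12 non-hydrogen atoms in all. The level is ωB97M-V/def2-TZVP//B3LYP-D3(BJ)/def2-SVP in the gas phase, the energies are electronic, and a barrier counts from the separated molecules. The card's barriers have a median of 12.3 kcal/mol; eight of ten lie between 8.7 kcal/mol and 15.9 kcal/mol. The card's test on itself: each member is left out in turn and given the median of the others; the mean absolute error is 3.2 kcal/mol, and 22% of the estimates lie within two kcal/mol. Left out in its turn, this reaction is given 12.8 kcal/mol. The barrier from the calculation itself is 8.5 kcal/mol. This barrier lies under the lower end of the span in which eight of ten of the card's barriers lie. At 4.3 kcal/mol too high, the estimate's miss is larger than the card's mean error of 3.2 kcal/mol. At the saddle point, C6-C5 measures 2.09 Å to 2.25 Å in eight of ten of the card's reactions, 2.19 Å by the card's estimate and 2.20 Å in the calculation; O8-C4 measures 2.24 Å to 2.38 Å in eight of ten of the card's reactions, 2.31 Å by the card's estimate and 2.40 Å in the calculation. The saddle point is early, judged by how far the bond changes have come.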